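`F[C:4]F.C[C:2](C)=[CH:3]CC#N`

One group is exchanged and nothing else: the substituent on C3 of the alkene is a cyanomethyl group in one reaction and a 3-furyl group in the other. The cyanomethyl member is drawn as `F[C:4]F.C[C:2](C)=[CH:3]CC#N>>C[C:2]1(C)[C:4](F)(F)[C@H:3]1CC#N`. The 3-furyl member starts from `C[C:2](C)=[CH:3]c1ccoc1` in place of `C[C:2](C)=[CH:3]CC#N`, with the same partner `F[C:4]F`, and ends at `C[C:2]1(C)[C:4](F)(F)[C@H:3]1c1ccoc1`. Each product holds a three-membered carbon ring. In both reactions C4, the carbon bearing the two fluorines, bonds to both alkene carbons: C4-C2 forms, C4-C3 forms, and C2-C3 drops to a single bond.

The varied group stands directly on C3, an atom that gains a bond in the step. C2, the other alkene carbon, carries two methyl groups in both members. A sceptic has several things to find out before saying anything about this change. Does the group on C3 alter the height of the barrier at all, and by how much? Does the new bond at C3 stand differently from one member to the other at the transition state, and does the new bond at C2? Does the charge on the reacting atoms differ? Does the end of the step differ?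

A barrier needs a convention before it means anything. Read every energy as electronic energy at ωB97M-V/def2-TZVP on geometries from B3LYP-D3(BJ)/def2-SVP in the gas phase unless the sentence names something else, and every barrier as measured from the separated molecules. For the two barriers, going from the 3-furyl member to the cyanomethyl member lowers the barrier in electronic energy above the separated molecules at ωB97M-V/def2-TZVP//B3LYP-D3(BJ)/def2-SVP in the gas phase by 1.5 kcal/mol, from 6.6 kcal/mol to 5.1 kcal/mol.

A gap in energy says nothing yet about the structures at the saddle points, and these have to be inspected one by one. Bond order and charge need a definition for that. By bond order is meant the Wiberg bond order in the IAO basis, by charge the IAO charge, at B3LYP-D3(BJ)/def2-SVP. Where along the path do the two saddle points stand? The transition state is early in both members.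

The group stands on C3. The bond to inspect then is C4-C3, and beside it C4-C2, along with the charges on the atoms they join and the evenness of the two bond changes. The two members are about the same in the mean share of their change in bond order that the two forming bonds have made, the charge on C4, the charge on C3 and the synchronicity, all at the transition state.

What of C2, the carbon with the two methyl groups? The calculation has C2 with a charge of 0.09 e at the transition state of the cyanomethyl member, and beside it C2 with a charge of 0.07 e at the transition state of the 3-furyl member.

Where does each reaction end, once the ring is closed? The closed ring comes with a reaction energy of -50.5 kcal/mol in electronic energy between the separate, relaxed molecules of the two sides at ωB97M-V/def2-TZVP//B3LYP-D3(BJ)/def2-SVP in the gas phase for the cyanomethyl member. Its counterpart shows a reaction energy of -49.5 kcal/mol in electronic energy between the separate, relaxed molecules of the two sides at ωB97M-V/def2-TZVP//B3LYP-D3(BJ)/def2-SVP in the gas phase for the 3-furyl member.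

One check remains: how far does the effect on the barrier hang on the level of the energies? The reader can set the next comparison beside the one given at the start. The barrier in electronic energy above the separated molecules at B3LYP-D3(BJ)/def2-SVP in the gas phase for the cyanomethyl member, -2.8 kcal/mol, is lower than that for the 3-furyl member, -1.0 kcal/mol.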